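Student: when someone quotes the barrier for this substitution, which number do they mean?

Tutor: Let us begin with the structures. The whole step is `O=[C:1](C(F)(F)F)[O-:6].FC(F)(F)[CH2:3][Br:4]>>O=[C:1](C(F)(F)F)[O:6][CH2:3]C(F)(F)F.[Br-:4]`. The anion `O=[C:1]([O-:6])C(F)(F)F` carries its formal negative charge on O6, and O6 is bonded to the carbonyl carbon C1, which bears a trifluoromethyl group. The bromide `FC(F)(F)[CH2:3][Br:4]` has a methylene carbon, C3, bonded to Br4 on one side and to a second trifluoromethyl group on the other. To reach the ester `O=[C:1]([O:6][CH2:3]C(F)(F)F)C(F)(F)F`, O6-C3 forms and C3-Br4 breaks, and bromide leaves with the charge. One anion goes in and one anion comes out.

Two questions are open. How high is the saddle point above the two separated molecules? And how does that figure depend on the level used for the energy and on the medium around the molecules?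

An energy needs a convention, which I state once: what follows is electronic energy at ωB97M-V/def2-TZVP on geometries from B3LYP-D3(BJ)/ma-def2-SVP (with p functions on hydrogen) in a conductor-like polarizable continuum model of acetonitrile wherever nothing else is named, with each barrier counted from the separated molecules; the geometries were optimised in that medium too. For this step the calculation then yields a barrier of 23.8 kcal/mol in electronic energy above the separated molecules at ωB97M-V/def2-TZVP//B3LYP-D3(BJ)/ma-def2-SVP (with p functions on hydrogen) in a conductor-like polarizable continuum model of acetonitrile.

Now hold every geometry fixed and change the level alone. In that comparison, keeping the structures of the saddle point and of the minima on both sides as B3LYP-D3(BJ)/ma-def2-SVP (with p functions on hydrogen) gave them, the barrier in electronic energy above the separated molecules in a conductor-like polarizable continuum model of acetonitrile is 21.0 kcal/mol at B3LYP-D3(BJ)/ma-def2-SVP (with p functions on hydrogen), 24.2 kcal/mol at M06-2X/def2-TZVP, 26.2 kcal/mol at ωB97X-D/def2-TZVP and 23.8 kcal/mol at ωB97M-V/def2-TZVP. All four are values for one and the same saddle point.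

What remains is the medium, with the level now held fixed. For the first medium, going from the gas phase to a conductor-like polarizable continuum model of dichloromethane at B3LYP-D3(BJ)/ma-def2-SVP (with p functions on hydrogen), both on the geometries optimised in a conductor-like polarizable continuum model of acetonitrile, in electronic energy, raises the barrier, counted from the separated molecules, by 16.1 kcal/mol. For the medium of the geometries themselves, going from the gas phase to a conductor-like polarizable continuum model of acetonitrile at B3LYP-D3(BJ)/ma-def2-SVP (with p functions on hydrogen), both on the geometries optimised in a conductor-like polarizable continuum model of acetonitrile, in electronic energy, raises the barrier, counted from the separated molecules, by 17.7 kcal/mol. Finally, going from the gas phase to a conductor-like polarizable continuum model of water at B3LYP-D3(BJ)/ma-def2-SVP (with p functions on hydrogen), both on the geometries optimised in a conductor-like polarizable continuum model of acetonitrile, in electronic energy, raises the barrier, counted from the separated molecules, by 17.9 kcal/mol.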